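The groups at the reacting atoms can be read directly from the reaction as drawn: `[CH:2]#[N+:4][NH-:3].CN(C)C(=O)[C:6](C)=[CH2:1]>>CN(C)C(=O)[C@:6]1(C)[CH:2]=[N:4][NH:3][CH2:1]1`. As drawn, from left to right, this step is a 1,3-dipolar cycloaddition of a nitrile imine to an alkene. The nitrile imine `[CH:2]#[N+:4][NH-:3]` carries no substituent other than hydrogen. Its three heavy atoms run in the chain C2, N4, N3: C2 bears one hydrogen and is joined to N4 by a triple bond, and N3 bears one hydrogen and is joined to N4 by a single bond. The formal positive charge stands on N4 and the formal negative charge on N3. The alkene `[CH2:1]=[C:6](C)C(=O)N(C)C` has two different ends. C1 is a methylene end with two hydrogens. C6 bears a methyl group and a dimethylamide group, attached through the carbonyl carbon, which therefore stands next to a reacting atom. The nitrogen of that group carries two methyl groups, and the whole group appears unaltered on the right-hand side.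

Two new bonds are drawn between the molecules. C2-C6 forms, linking the hydrogen-bearing carbon of the nitrile imine to the substituted carbon of the alkene. N3-C1 forms, linking the nitrogen that bore the negative charge to the methylene end. C6-C1 drops to a single bond, and C2-N4, triple on the left, is double on the right. The product is neutral as drawn and contains a new five-membered ring. In it, C6 bears the methyl and dimethylamide groups and has the one configuration drawn, C2 retains its hydrogen, N3 retains its hydrogen, and C1 is a ring methylene.

Electronic energies in the gas phase, barriers from the separated molecules; both levels on geometries from B3LYP-D3(BJ)/def2-SVP. From B3LYP-D3(BJ)/def2-SVP to B3LYP-D3(BJ)/def2-TZVP this step's barrier goes from 4.4 kcal/mol to 7.4 kcal/mol: by +3.0 kcal/mol. Its class, 173 steps computed alike, has a median of +2.6 kcal/mol for that change, with eight of ten from +2.1 kcal/mol to +3.9 kcal/mol: this step lies inside that span. A next step of this class computed alike: its barrier at B3LYP-D3(BJ)/def2-SVP plus the class's median, give or take 1.3 kcal/mol, is what to expect at B3LYP-D3(BJ)/def2-TZVP: it held in eight of ten or more of these steps. On this step itself 4.4 kcal/mol with the median added gives 7.0 kcal/mol, 0.4 kcal/mol from the 7.4 kcal/mol at B3LYP-D3(BJ)/def2-TZVP: within that allowance.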